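`CC1[N:10]2[C:11](C)=[CH:12][C:1]12O>>CC1[N:10]=[C:11](C)[CH:12]=[C:1]1O` is the first reaction and `N[CH:2]=[CH2:7].[CH-:13]=[N+:6]=[CH2:8]>>N[CH:2]1[CH:13]=[N:6][CH2:8][CH2:7]1` is the second reaction. Do the barriers of these reactions keep their order and their distance from each other on the way from electronic energy to free energy?

The first reaction starts from a single molecule, `CC1[N:10]2[C:11](C)=[CH:12][C:1]12O`. It is a bicyclic amine in which a three-membered ring and a four-membered ring share one edge. The shared edge is C1-N10, the one bond that breaks. C1 bears a hydroxyl group and is joined to N10, to C12 and to an unlabelled ring carbon that carries a methyl group and a hydrogen. That unlabelled carbon is also bonded to N10. The other ring runs from N10 over C11 and C12 to C1. C11 carries a methyl group and is drawn with a double bond to C12, which carries one hydrogen. Around the broken edge the double bonds are redrawn. C11-N10 rises to a double bond, C11-C12 drops to a single bond, and C1-C12 rises to a double bond. No bond forms between atoms that were unbonded at the start. The product `CC1[N:10]=[C:11](C)[CH:12]=[C:1]1O` keeps every atom of the reactant. It is a single five-membered ring. The hydroxyl group now stands on a carbon-carbon double bond, and the nitrogen atom holds a double bond to the methyl-bearing C11. What is there at the end is a pair of conjugated double bonds within one ring; what is gone is the bicyclic frame.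

The second reaction starts from two separate molecules, `N[CH:2]=[CH2:7]` and `[CH-:13]=[N+:6]=[CH2:8]`. The former is an alkene with an amino group on C2 and a methylene end at C7. The latter is a chain of three heavy atoms, C13, N6 and C8, drawn with two cumulated double bonds, a negative formal charge on C13 and a positive formal charge on N6. C13 carries one hydrogen and C8 carries two. The two ends of this chain meet the two carbon atoms of the alkene. C2-C13 forms and C8-C7 forms. C2-C7 drops to a single bond, and C8-N6 drops to a single bond. The double bond between C13 and N6 is drawn on both sides of the arrow. The product is one molecule, `N[CH:2]1[CH:13]=[N:6][CH2:8][CH2:7]1`, and all of its atoms are drawn neutral. Its ring has five members, and the amino group stands on a saturated ring carbon next to the carbon-nitrogen double bond.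

Read side by side, both reactions end in a five-membered ring that holds one nitrogen atom and one carbon-nitrogen double bond. In both, bond orders change among carbon and nitrogen atoms, and every hydrogen stays on the atom that bore it. The differences are several. The first reaction opens a bicyclic frame by breaking one bond and makes no new one, whereas the second reaction builds its ring from open chains by making two bonds and breaks none. The first reaction carries a hydroxyl group and two methyl groups, the second reaction an amino group. Formal charges are drawn only in the second reaction, and the atom counts differ too. On the count of molecules and on hydrogen, two molecules go into the second reaction, one into the first reaction; in neither is a hydrogen among the atoms whose bonds form or break.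

How high does each barrier stand in each kind of energy? The level is ωB97M-V/def2-TZVP on geometries from B3LYP-D3(BJ)/def2-SVP in the gas phase throughout; the first reaction's barriers are counted from the minimum at the reactant end of the path, the second's from the separated molecules. Temperature 298.15 K; zero-point and thermal terms from the frequencies at B3LYP-D3(BJ)/def2-SVP. The barrier of the first reaction, kind by kind, in kcal/mol: 11.7 (electronic energy), 11.1 (with zero-point energy), 10.8 (enthalpy), 11.4 (free energy, harmonic, 1 atm), 11.4 (free energy, low modes after Grimme, 1 M). The barrier of the second reaction, kind by kind, in kcal/mol: 11.1 (electronic energy), 12.9 (with zero-point energy), 12.0 (enthalpy), 24.1 (free energy, harmonic, 1 atm), 22.3 (free energy, low modes after Grimme, 1 M).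

Next comes the step from enthalpy to free energy: going from enthalpy to free energy (harmonic, 1 atm) moves the second reaction's barrier by +12.1 kcal/mol and the first reaction's by +0.6 kcal/mol: the second reaction's step is the higher by 11.5 kcal/mol. Where does each of these steps stand among other computed reactions with the same number of molecules going in? In the calculation, the first reaction's step from enthalpy to free energy, +0.6 kcal/mol, lies between the first and the last tenth of the 6,951 computed reactions from one molecule: median +0.4 kcal/mol, first and last tenth -0.7 kcal/mol and +1.7 kcal/mol. Likewise, the second reaction's step from enthalpy to free energy, +12.1 kcal/mol, lies between the first and the last tenth of the 1,302 computed reactions from two molecules: median +12.4 kcal/mol, first and last tenth +10.4 kcal/mol and +14.0 kcal/mol. The fifth kind of energy also changes the standard state. Moving the standard state from 1 atm to 1 M lowers the free-energy barrier by 1.9 kcal/mol at 298.15 K (RT ln 24.46) where two molecules become one saddle point, as in the second reaction, and leaves it as it is where one species goes in, as in the first reaction. At the end of the walk, the two barriers, within 1.0 kcal/mol of each other in electronic energy, lie 10.9 kcal/mol apart in free energy (low modes after Grimme, 1 M), the second reaction's the higher. As in 100 of 100 pairs of this kind, the reaction from two molecules has the higher step from enthalpy to free energy. At the saddle point the two partners are one structure: what were free motions of two whole molecules are vibrations of one; that costs entropy, and so free energy at 298.15 K.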